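A chlorine on one bridgehead and a bromine on the carbon next to it are what catch my eye in this drawing: `O=[C:6]1[O:2][C@@H:5]2[CH:9]=[CH:7][C@@:11]1(Cl)[C:8](Br)=[CH:10]2>>O=[C:6]=[O:2].Cl[c:11]1[cH:7][cH:9][cH:5][cH:10][c:8]1Br`. The step drawn here, read from left to right, is a retro-Diels-Alder loss of carbon dioxide from the bicyclic adduct of a 2-pyrone and an alkyne.

The left side is one neutral molecule with two bridgehead carbons, C5 and C11. Three two-atom bridges join them. One bridge is C7 and C9, linked by a double bond, with C7 on C11 and C9 on C5. The second is C8 and C10, also linked by a double bond, with C8 on C11 and C10 on C5. The third is the lactone bridge: C6 stands on C11, O2 stands on C5, and C6 and O2 are bonded to each other. C6 is a carbonyl carbon and carries its own doubly bonded oxygen. Any two of the bridges make a six-membered ring.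

Now to the groups at the atoms that change. C11 carries no hydrogen: it bears the chlorine, and its other three bonds go to C6, C7 and C8. C5 bears one hydrogen, and its other three bonds go to O2, C9 and C10. C8, next to C11, bears the bromine. C7, C9 and C10 each bear one hydrogen. The carbonyl carbon therefore stands directly on the chlorine-bearing bridgehead, and the ring oxygen stands on the bridgehead with the hydrogen.

Two bonds break in this step: C11-C6 and C5-O2. They are the two ends of the lactone bridge, and no bond forms between atoms that were apart. The fragment that leaves holds C6, O2 and the carbonyl oxygen, and O2-C6 rises to a double bond, which gives carbon dioxide. What stays is the ring of six carbons C11, C7, C9, C5, C10 and C8, drawn on the right as a benzene ring. The chlorine stays on C11 and the bromine on C8, so the two halogens stand on neighbouring ring carbons. C5 keeps its hydrogen, and so do C7, C9 and C10. The two old bridgeheads are opposite each other in the new ring.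

At B3LYP-D3(BJ)/def2-SVP in the gas phase: electronic energies, counted from the minimum at the reactant end of the path; a bond's progress is the share made of its change in Wiberg bond order between the path's two ends. The step has a barrier of 13.5 kcal/mol and a reaction energy of -57.5 kcal/mol. At the saddle point C11-C6 measures 1.82 Å (bond order 0.58) and C5-O2 measures 1.87 Å (bond order 0.48). The 372 steps of its class, computed alike, have a median of 39% for how far the two breaking bonds have come at the saddle point, and eight of ten lie between 36% and 41%; here it is 40% on the mean: this step lies at the upper edge of that span, within a point of its end. Cut in two at their median reaction energy, -53.4 kcal/mol, these steps stand so: the more downhill half has its saddle points at a median of 39%, the other half at 39%: within a point of each other: in this class the two halves do not part; this step is of the more downhill half. Three classes, computed alike and ordered by their median reaction energies, each with that median and, behind it, the median of how far the bonds have come at its saddle points: this step's own class, 372 steps: -53.4 kcal/mol, 39%; 82 steps of the kind a transfer of two hydrogens from an amine borane to an imine: -20.6 kcal/mol, 38%; 328 steps of the kind a loss of carbon monoxide from a furan-2,3-dione to an alpha-oxoketene: +19.0 kcal/mol, 68%. In 0 of every 100 steps of this step's class the bond that stands in C11-C6's place is further along at the saddle point than the one in C5-O2's, in 83 the other way round; in 17 the two are level or no call can be made; for this step no call can be made. Eight of ten or more of the steps of this step's class keep within 3 points of its median; allow for as much on a next step of the class.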